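`N#C/[CH:3]=[CH:6]/[CH:2]=[CH2:4].CC(C)[CH:9]=[O:1]`

Two new bonds have to be made, C3-C9 and C4-O1, and no atom leaves either molecule. C3-C9 forms between one end of the diene and the carbonyl carbon of the aldehyde, and C4-O1 forms between the other end of the diene and the carbonyl oxygen. Four further bonds change along the way. C3-C6 drops to a single bond, C2-C4 drops to a single bond, and C9-O1 drops to a single bond, while C6-C2 rises to a double bond.

The diene is `N#C/[CH:3]=[CH:6]/[CH:2]=[CH2:4]`, a chain of four carbons in the sequence C3, C6, C2, C4. C3 carries the cyano group and one hydrogen, so one of the two reacting ends of the chain bears a substituent. C4 is a plain methylene end with no group on it, and C6 and C2, the inner carbons, each carry one hydrogen. The aldehyde is `CC(C)[CH:9]=[O:1]`. Its carbon, C9, carries one hydrogen and an isopropyl group, and O1 is the carbonyl oxygen.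

The reacting atoms, C3, C6, C2, C4, O1 and C9, form a ring of six atoms in the transition state, on the endo path.

The product is `CC(C)[C@H:9]1[C@@H:3](C#N)[CH:6]=[CH:2][CH2:4][O:1]1`, a ring of five carbons and one oxygen. Going round it from the oxygen, the atoms run O1, C4, C2, C6, C3, C9, and back to O1. The cyano group stays on C3, now a ring carbon with four different neighbours, and the isopropyl group stays on C9, which is bonded to the ring oxygen. These two substituted ring carbons are adjacent, and the product as drawn has a defined configuration at both. C4 is now a ring methylene bonded to the oxygen, and the one carbon-carbon double bond of the ring lies between the two former inner carbons of the diene.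

This reaction's class has a card, which rests on 33 reactions of our own computing; each is, as drawn, a hetero-Diels-Alder reaction of a diene with a heterodienophile, and has a path that joins its two ends; all of them are computed here along the path that takes the endo approach, and pair butadiene or a 1-substituted open-chain diene with an aliphatic aldehyde. At ωB97M-V/def2-TZVP//B3LYP-D3(BJ)/def2-SVP in the gas phase, all energies are electronic; a barrier counts from the separated molecules. The card's median barrier is 26.2 kcal/mol, and eight of ten of its barriers lie between 22.6 kcal/mol and 29.4 kcal/mol. How far such an estimate carries, the members show: left out in turn and given the median of the others, they are missed by 2.4 kcal/mol on the mean; for 55% of them the estimate lies within two kcal/mol. This reaction's own estimate, made without it, is 26.3 kcal/mol. Computed for this reaction itself, the barrier is 26.2 kcal/mol. This barrier lies inside the span in which eight of ten of the card's barriers lie. The estimate missed by 0.1 kcal/mol, too high; that is smaller than the card's mean error of 2.4 kcal/mol. At the saddle point, C3-C9 measures 1.99 Å to 2.15 Å in eight of ten of the card's reactions, 2.06 Å by the card's estimate and 2.15 Å in the calculation; C4-O1 measures 1.87 Å to 2.05 Å in eight of ten of the card's reactions, 1.98 Å by the card's estimate and 1.89 Å in the calculation. Judged by how far the bond changes have come, the transition state is central.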